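`C[C:2]#[N+:8][O-:1].CC(C)N(C)[C:5]#[N:7]`

Let us put one position on the board: the group on C2, where we try methyl, hydrogen, chloro and vinyl. We draw the methyl member whole, `C[C:2]#[N+:8][O-:1].CC(C)N(C)[C:5]#[N:7]>>CC(C)N(C)[c:5]1[o:1][n:8][c:2](C)[n:7]1`. The molecule that carries the group is `C[C:2]#[N+:8][O-:1]`: C2 holds the group and is triply bonded to N8, and N8 carries O1, with a plus charge on N8 and a minus charge on O1. Its partner is `CC(C)N(C)[C:5]#[N:7]`, the same in all four members, where C5 is triply bonded to N7 and singly bonded to an amine nitrogen.

Two bonds form, C2-N7 and O1-C5, and the reacting atoms make a ring of five at the transition state. No bond breaks as drawn. C2-N8 and N7-C5, triple in the reactants, end up as bonds of the ring in the product, `C[c:2]1[n:8][o:1][c:5](N(C)C(C)C)[n:7]1`, and that ring holds five atoms: O1, N8, C2, N7 and C5.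

Now the other three reactants go up beside the first: `[CH:2]#[N+:8][O-:1]` for hydrogen, `[O-:1][N+:8]#[C:2]Cl` for chloro and `C=C[C:2]#[N+:8][O-:1]` for vinyl. Every change sits on C2 itself, one of the atoms that takes a new bond. Sorted as drawn, the methyl and vinyl members attach C2 to a carbon, the chloro member attaches it to chlorine and the hydrogen member to hydrogen. The vinyl member also brings a carbon-carbon double bond next to C2. The ring size, the new bonds and the partner stay the same across the four.

How high is each climb, and which other quantity changes along with it? We take one quantity at a time. Before any energy goes on the board, we agree on the ground rules: the level is ωB97M-V/def2-TZVP//B3LYP-D3(BJ)/def2-SVP in the gas phase and the energies are given in electronic energy, unless something else is named; a barrier is counted from the separated molecules. The calculation sets the four side by side, in rising order of the barrier in electronic energy above the separated molecules at ωB97M-V/def2-TZVP//B3LYP-D3(BJ)/def2-SVP in the gas phase: the chloro member, 9.4 kcal/mol; the vinyl member, 11.1 kcal/mol, and the methyl member, 11.9 kcal/mol, about the same; the hydrogen member, 14.8 kcal/mol.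

Next we look at the transition states themselves, and for those we add one convention: bond orders are Wiberg bond orders in the IAO basis and charges are IAO charges, at B3LYP-D3(BJ)/def2-SVP. Where on the path do the saddle points sit? The transition state is early in all four members. How wide is the gap at O1-C5, one of the two new bonds? In the optimised structures, in rising order of the length of O1-C5 at the transition state: the methyl member, 2.37 Å; the vinyl member, 2.42 Å; the chloro member, 2.51 Å, and the hydrogen member, 2.52 Å, about the same.

Among the four members, in two of the four pairs that differ in both, the lower barrier in electronic energy above the separated molecules at ωB97M-V/def2-TZVP//B3LYP-D3(BJ)/def2-SVP in the gas phase goes with the shorter O1-C5 distance at the transition state, in the other two with the longer: the two do not go one way together; in one further pair the barrier differs though that distance does not.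

We turn to the charge on C2, the atom that bears the group. The calculation has, in rising order of the charge on C2 at the transition state: the hydrogen member, -0.05 e; the chloro member, 0.02 e; the methyl member, 0.13 e, and the vinyl member, 0.13 e, about the same.

Among the four members, in three of the five pairs that differ in both, the lower barrier in electronic energy above the separated molecules at ωB97M-V/def2-TZVP//B3LYP-D3(BJ)/def2-SVP in the gas phase goes with the more positive charge on C2 at the transition state, in the other two with the more negative: the two do not go one way together.

Now the reaction energies, from the separate reactants to the finished ring. The methyl member comes out with a reaction energy for the methyl member of -67.7 kcal/mol in electronic energy between the separate, relaxed molecules of the two sides at ωB97M-V/def2-TZVP//B3LYP-D3(BJ)/def2-SVP in the gas phase. For hydrogen on C2 we write down a reaction energy for the hydrogen member of -66.9 kcal/mol in electronic energy between the separate, relaxed molecules of the two sides at ωB97M-V/def2-TZVP//B3LYP-D3(BJ)/def2-SVP in the gas phase. With chlorine there, the calculation has a reaction energy for the chloro member of -77.9 kcal/mol in electronic energy between the separate, relaxed molecules of the two sides at ωB97M-V/def2-TZVP//B3LYP-D3(BJ)/def2-SVP in the gas phase. Beside these stands a reaction energy for the vinyl member of -68.3 kcal/mol in electronic energy between the separate, relaxed molecules of the two sides at ωB97M-V/def2-TZVP//B3LYP-D3(BJ)/def2-SVP in the gas phase. Does the reaction energy go along with the barrier here?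

Among the four members, in every pair that differs in both, the lower barrier in electronic energy above the separated molecules at ωB97M-V/def2-TZVP//B3LYP-D3(BJ)/def2-SVP in the gas phase goes with the lower reaction energy between the separate, relaxed molecules of the two sides; in one further pair the barrier differs though the reaction energy does not.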